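`COc1ccc([C:5]2=[CH:8][O:1][C@@H:7]2C)cc1`

No new bond has to be made between atoms that are apart in the reactant, and one bond has to be broken: O1-C7 breaks. In the same step O1-C8 rises to a double bond, C5-C7 rises to a double bond and C8-C5 drops to a single bond. The whole change is written `COc1ccc([C:5]2=[CH:8][O:1][C@@H:7]2C)cc1>>COc1ccc(/[C:5]([CH:8]=[O:1])=[CH:7]\C)cc1`.

The reactant, `COc1ccc(C2=CO[C@@H]2C)cc1`, is built around a four-membered ring of three carbon atoms and one oxygen atom, and that ring holds one double bond. With labels it reads `COc1ccc([C:5]2=[CH:8][O:1][C@@H:7]2C)cc1`. Going round the ring, the atoms run C5, C8, O1, C7 and back to C5, and the ring's double bond joins C5 and C8. C5 carries a para-methoxyphenyl group. C8 carries one hydrogen and no other group. C7 carries a methyl group and one hydrogen, and it is the one stereocentre of the reactant. The methoxy group stands on the benzene ring, para to the point where that ring meets C5, and none of its bonds changes.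

The product, `C/C=C(/C=O)c1ccc(OC)cc1`, is an aldehyde, with labels `COc1ccc(/[C:5]([CH:8]=[O:1])=[CH:7]\C)cc1`. Its benzene ring is the one ring left in the molecule. C8 and O1 now make up the formyl group, with the hydrogen of C8 still in place, and this group hangs on C5. The para-methoxyphenyl group stays on C5 as well. The methyl group and the hydrogen stay on C7, which is a stereocentre in the reactant alone. Both sides of the equation hold the same atoms: one molecule goes to one molecule, an isomerisation.

For this reaction's class there is a card, counted over 54 reactions that we computed ourselves; as drawn, each is a four-electron ring opening of a 2H-oxete, and each has a path that joins its two ends; all of them are computed here along the path that forms the new stereogenic double bond in the (E) form, start from a 2H-oxete with two groups, one of them a methyl group, and have 10 to 16 non-hydrogen atoms in all. A barrier counts from the minimum at the reactant end of the path; all energies are electronic, at ωB97M-V/def2-TZVP//B3LYP-D3(BJ)/def2-SVP in the gas phase. The card's barriers have a median of 24.9 kcal/mol; eight of ten lie between 18.9 kcal/mol and 26.8 kcal/mol. The card's test on itself: each member is left out in turn and given the median of the others; the mean absolute error is 2.8 kcal/mol, and 56% of the estimates lie within two kcal/mol. Made without this reaction, the estimate is 24.9 kcal/mol. Its calculated barrier is 26.5 kcal/mol. That lies inside the span of the card's middle eight tenths. The estimate is 1.6 kcal/mol too low; this miss is smaller than the card's mean error, 2.8 kcal/mol. At the saddle point, for O1-C7 the card's middle eight tenths run from 1.96 Å to 2.07 Å, the card's estimate is 1.98 Å, the calculated length 1.98 Å. Judged by how far the bond changes have come, the transition state is central.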